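The groups next to the reacting atoms can be read from the left side of `CC[C@H:7](C(C)C)[C:1](=O)[CH:6]=[N+:3]=[N-:2]>>CC[C@H:7](C(C)C)[CH:6]=[C:1]=O.[N:3]#[N:2]`: the carbonyl carbon C1 stands between the stereocentre C7, which bears an ethyl group, an isopropyl group and a hydrogen, and C6, a carbon with one hydrogen that carries the diazo group made up of N3 and N2. The step drawn here, read from left to right, is a Wolff rearrangement. The reactant, `CC[C@@H:7]([C:1](=O)[CH:6]=[N+:3]=[N-:2])C(C)C`, is a diazo ketone: one neutral molecule, with a positive formal charge drawn on N3 and a negative formal charge drawn on N2. The product side holds two molecules. One is the ketene `CC[C@@H:7]([CH:6]=[C:1]=O)C(C)C`, and the other is dinitrogen, `[N:3]#[N:2]`, built from N3 and N2 alone. Neither product carries a formal charge. Between the two sides, one bond forms and two break. C7-C6 forms, a new carbon-carbon bond that joins the stereocentre to the carbon that held the diazo group. C7-C1 breaks, and in the same step C6-N3 breaks. C1-C6 rises to a double bond, which with the carbonyl group makes up the cumulated unit of the ketene. N3-N2 rises to a triple bond. The class is one in which one molecule becomes two; the level is B3LYP-D3(BJ)/def2-SVP in the gas phase, for geometries and harmonic frequencies too; both reaction energies are differences between the separate, relaxed molecules of the two sides, product side less reactant side; 298.15 K, every species an ideal gas at 1 atm. For this step the calculation gives a reaction energy of -21.9 kcal/mol in electronic energy and of -35.5 kcal/mol in free energy: its correction is -13.6 kcal/mol. By itself the entropy term is -11.5 kcal/mol: each of the two products has translation and rotation of its own, where the one reactant had a single share; the rest of the correction, -2.1 kcal/mol, is zero-point energy and thermal enthalpy. For the 8,144 computed steps of whatever class in which one molecule becomes two, the largest with 24 non-hydrogen atoms, -15.1 kcal/mol is the median correction, and from -17.1 kcal/mol to -13.3 kcal/mol lie four in five; so a step of no known class is estimated by its electronic reaction energy less 15.1 kcal/mol, with 2.0 kcal/mol as the margin. The margin is too narrow for some kinds of splitting, though, which take off about 18 kcal/mol. In this class by itself 110 steps are counted: a median correction of -12.7 kcal/mol, with four in five from -13.3 kcal/mol to -12.1 kcal/mol; this step's own correction lies under that range. The class's rule gives a further step's reaction energy in free energy as its electronic reaction energy less 12.7 kcal/mol, give or take 0.6 kcal/mol, that range's farthest reach from its median; it is the correction's spread that the margin measures: how accurate the reaction energy is at this level is another matter. The coarser rule, worked on this step, gives -37.0 kcal/mol where the calculation has -35.5 kcal/mol: 1.5 kcal/mol apart, inside the coarser rule's margin of 2.0 kcal/mol. With the class known, -21.9 kcal/mol less 12.7 kcal/mol comes to -34.6 kcal/mol, which leaves 0.9 kcal/mol to the computed -35.5 kcal/mol, outside the class's margin of 0.6 kcal/mol; here the class's rule comes nearer. B3LYP-D3(BJ)/def2-SVP puts this step's electronic reaction energy too high: on the same geometries ωB97M-V/def2-TZVP gives -34.7 kcal/mol.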